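The 4-(methoxycarbonyl)phenyl member is drawn as `COC(=O)c1ccc(N=[C:3]=[N:8]C)cc1.[O:4]=[CH:6][OH:1]>>COC(=O)c1ccc(/N=[C:3](/[NH:8]C)[O:4][CH:6]=[O:1])cc1`, and the 4-methoxyphenyl member as `COc1ccc(N=[C:3]=[N:8]C)cc1.[O:4]=[CH:6][OH:1]>>COc1ccc(/N=[C:3](/[NH:8]C)[O:4][CH:6]=[O:1])cc1`. The two reactions drawn here belong to one class: read from left to right, each is an addition of a carboxylic acid to a carbodiimide over a ring of six, giving the O-acylisourea. In both reactions the acid is formic acid, in which the hydroxyl oxygen O1 carries H1 and the carbonyl oxygen O4 is double-bonded to C6. The other partner in both reactions holds a carbodiimide unit, whose central carbon C3 is double-bonded to N8 and to a nitrogen bearing the aryl ring; N8 bears a methyl group. Two bonds form: O4 adds to C3, so C3-O4 forms, and H1 passes to N8, so N8-H1 forms. One bond breaks, O1-H1. In the same step N8-C3 drops to a single bond, O4-C6 drops to a single bond, and C6-O1 rises to a double bond. The two members differ in one group, the substituent on the aryl ring para to the aryl-bearing nitrogen: the 4-(methoxycarbonyl)phenyl member carries a methyl ester group there, the 4-methoxyphenyl member a methoxy group. This group stands on no atom of a bond that forms or breaks, and on no neighbour of such an atom. Each product is an isourea: C3 is bonded to N8, which now carries the former H1 and the methyl group, is double-bonded to the aryl-bearing nitrogen, and is bonded through O4 to the formyl carbon C6, which is double-bonded to O1. Each structure is the one optimised at B3LYP-D3(BJ)/def2-SVP, whatever the level of its energy; no lower barrier is named where the two lie within 1.0 kcal/mol; both members' barriers are counted from the separated molecules; all barriers here are electronic energies in the gas phase. At M06-2X/def2-TZVP the barrier is 9.7 kcal/mol for the 4-(methoxycarbonyl)phenyl member and 8.6 kcal/mol for the 4-methoxyphenyl member; the 4-methoxyphenyl member's is the lower by 1.1 kcal/mol. For the 4-(methoxycarbonyl)phenyl member the barrier at ωB97M-V/def2-TZVP is 8.6 kcal/mol, for the 4-methoxyphenyl member it is 7.3 kcal/mol; between the two lies a gap of 1.3 kcal/mol, the 4-methoxyphenyl member being the lower. Between M06-2X/def2-TZVP and ωB97M-V/def2-TZVP the two barriers move by -1.1 kcal/mol (the 4-(methoxycarbonyl)phenyl member) and -1.3 kcal/mol (the 4-methoxyphenyl member); the gap between the two, counted as the 4-methoxyphenyl member's barrier less the 4-(methoxycarbonyl)phenyl member's, changes from -1.1 kcal/mol to -1.3 kcal/mol, by 0.2 kcal/mol. For the 37 pairs counted in this class, which 37 reactions make up, 1.5 kcal/mol is the median size of a barrier's move and 0.2 kcal/mol that of a gap's; eight of ten gaps move by 0.3 kcal/mol or less; of the 19 pairs whose gap is called at M06-2X/def2-TZVP, the order at ωB97M-V/def2-TZVP is the same in 19, the reverse in none and too close to call in none; this pair is one of those counted. Should a further pair of this class come up, take the gap at M06-2X/def2-TZVP as the estimate of the gap at ωB97M-V/def2-TZVP, usually to within 0.3 kcal/mol; a barrier by itself moves by 1.5 kcal/mol in the median, at least twice as far as a gap (0.2 kcal/mol); none of these numbers says how accurate either level is. This pair's own move of the gap, 0.2 kcal/mol, lies within the 0.3 kcal/mol that covers eight cases of ten; and the order stands: the lower barrier is the 4-methoxyphenyl member's at M06-2X/def2-TZVP and at ωB97M-V/def2-TZVP.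

How often such an estimate holds was counted on some computed cases of the class; for further cases it may hold less often.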